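`CC(=O)O/[CH:8]=[CH:7]/[CH2:2][SiH3:4]`

Si4-C8 has to form and Si4-C2 has to break in `CC(=O)O/[CH:8]=[CH:7]/[CH2:2][SiH3:4]>>CC(=O)O[C@H:8]([CH:7]=[CH2:2])[SiH3:4]`. As drawn, from left to right, this step is a 1,3-silyl shift of an allylsilane.

The labels show the rest of the change. C8 carries the acetoxy group at both ends of the step, and the silyl group moves from C2 to C8. C7-C8 drops to a single bond, and C2-C7 rises to a double bond.

This one saddle point can be quoted as several numbers. How high is it in the plainest terms, what happens to the number as the kind of energy changes, and from which minimum is it counted?

The height needs a convention. The level is ωB97M-V/def2-TZVP//B3LYP-D3(BJ)/def2-SVP in the gas phase, the energies are given in electronic energy and a barrier is counted from the reactant at its lowest located minimum, unless something else is named. For the bare electronic energy, the calculation arrives at a barrier that comes to 53.9 kcal/mol in electronic energy above the reactant at its lowest located minimum at ωB97M-V/def2-TZVP//B3LYP-D3(BJ)/def2-SVP in the gas phase.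

What does zero-point energy do to this number? With zero-point energy included, the saddle point stands at a barrier that comes to 52.8 kcal/mol in electronic energy with zero-point energy above the reactant at its lowest located minimum at ωB97M-V/def2-TZVP//B3LYP-D3(BJ)/def2-SVP in the gas phase. The barrier, counted from the reactant at its lowest located minimum, falls by 1.1 kcal/mol when electronic energy with zero-point energy takes the place of electronic energy at B3LYP-D3(BJ)/def2-SVP in the gas phase.

The next question concerns enthalpy. In enthalpy, the step has a barrier that comes to 52.3 kcal/mol in enthalpy above the reactant at its lowest located minimum at ωB97M-V/def2-TZVP//B3LYP-D3(BJ)/def2-SVP in the gas phase. The barrier, counted from the reactant at its lowest located minimum, falls by 1.6 kcal/mol when enthalpy takes the place of electronic energy at B3LYP-D3(BJ)/def2-SVP in the gas phase.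

And in free energy? The harmonic treatment brings a barrier that comes to 54.0 kcal/mol in free energy (harmonic, 1 atm) above the reactant at its lowest located minimum at ωB97M-V/def2-TZVP//B3LYP-D3(BJ)/def2-SVP in the gas phase. The barrier, counted from the reactant at its lowest located minimum, moves by 0.1 kcal/mol when free energy (harmonic, 1 atm) takes the place of electronic energy at B3LYP-D3(BJ)/def2-SVP in the gas phase: the two values count as about the same.

How are the soft vibrations treated? The treatment of low modes after Grimme gives each vibration an entropy between that of a harmonic oscillator and that of a free rotor, closer to the rotor the softer the vibration, while zero-point energy and enthalpy stay harmonic. With this treatment, the free energy comes out as a barrier that comes to 53.8 kcal/mol in free energy (low modes after Grimme, 1 atm) above the reactant at its lowest located minimum at ωB97M-V/def2-TZVP//B3LYP-D3(BJ)/def2-SVP in the gas phase.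

The standard state is the remaining choice among the kinds of energy. On the second standard state, the harmonic treatment yields a barrier that comes to 54.0 kcal/mol in free energy (harmonic, 1 M) above the reactant at its lowest located minimum at ωB97M-V/def2-TZVP//B3LYP-D3(BJ)/def2-SVP in the gas phase. The treatment after Grimme yields a barrier that comes to 53.8 kcal/mol in free energy (low modes after Grimme, 1 M) above the reactant at its lowest located minimum at ωB97M-V/def2-TZVP//B3LYP-D3(BJ)/def2-SVP in the gas phase.

From where is the climb counted? One molecule rearranges here, and the numbers so far start from the reactant at its lowest located minimum. The minimum at the reactant end of the path is a starting point of its own. From that minimum, the calculation finds a barrier that comes to 50.7 kcal/mol in electronic energy above the minimum at the reactant end of the path at ωB97M-V/def2-TZVP//B3LYP-D3(BJ)/def2-SVP in the gas phase.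

Where does the step lead?

The step has a reaction energy of 2.8 kcal/mol in electronic energy between the minima at the two ends of the path at B3LYP-D3(BJ)/def2-SVP in the gas phase.

The step shows a reaction energy of 1.0 kcal/mol in electronic energy between the minima at the two ends of the path at ωB97M-V/def2-TZVP//B3LYP-D3(BJ)/def2-SVP in the gas phase.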